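What barrier does this step have in two kinds of calculation, and what do I allow for on a next step of its kind?

Begin with the groups on the reacting atoms, as drawn: `C[CH2:2][C@H:6](CC(F)F)[N+:3](C)(C)[O-:5]>>C/[CH:2]=[CH:6]/CC(F)F.C[N:3](C)[OH:5]`. As drawn, from left to right, this step is a Cope elimination.

The reactant is a single molecule, an amine oxide. N3 bears a positive formal charge, two methyl groups and O5, and O5 bears a negative formal charge. N3 is bonded to C6, a stereocentre that also bears one hydrogen and a methylene group capped by a difluoromethyl group. Next to C6 stands C2, which bears a methyl group and two hydrogens, one of them H2. H2 is the atom that changes partners: the H2-C2 bond breaks and the new H2-O5 bond forms. The C6-N3 bond breaks as well, which parts the reactant into two molecules. One is an alkene, drawn trans, in which C2-C6 rises to a double bond. The other is a neutral hydroxylamine, in which O5 now bears the former H2.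

Barriers from the reactant at its lowest located minimum, in electronic energy, in the gas phase, on geometries optimised at B3LYP-D3(BJ)/def2-SVP. The barrier of this step: 18.7 kcal/mol at B3LYP-D3(BJ)/def2-SVP; 26.6 kcal/mol at ωB97M-V/def2-TZVP; the move, +7.9 kcal/mol. Computed alike, 81 steps of its class show a median move of +9.1 kcal/mol; eight of ten are found in the span from +4.9 kcal/mol to +12.0 kcal/mol: this step lies inside that span. The barrier at ωB97M-V/def2-TZVP of a next step computed alike is estimated by its barrier at B3LYP-D3(BJ)/def2-SVP with the class's median added, give or take 4.2 kcal/mol: of the steps counted, eight of ten or more bear that out. Left as they are, this step's two barriers are 7.9 kcal/mol apart; with the median added the sum reads 27.8 kcal/mol and misses by 1.2 kcal/mol: within the allowance. This step is itself among the 81 steps counted.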